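What did the forecaster have in hand? Only the drawn structures, the list of changing bonds and the setting of the calculation; no length, no bond order and no energy. The reactant is `[H]/N=[C:1](\N)[C@H:2](O)[CH2:6][C:9](C)=O`. In it C1, the amidine carbon, is bonded to C2, which bears the hydroxyl group; C2 is bonded to the methylene carbon C6, and C6 to the acetyl carbon C9. The products are `O[CH:2]=[CH2:6]` and `[H]/N=[C:1](\N)[C:9](C)=O`.

Which bonds change between these pictures? C2-C1 breaks and C6-C9 breaks, while C1-C9 forms. In the drawn enol, C2-C6 rises to a double bond. The four reacting atoms make up a ring of four at the transition state.

How high did the forecaster think the barrier would be? The forecaster reasoned that a four-centre exchange of carbon-carbon bonds would have poor orbital overlap and no hydrogen shuttle to ease it. The forecaster expected some relief from the hydroxyl group on C2, which it thought could stabilise cationic or radical character developing there. It reasoned that the unsaturated amidine and acyl carbons could take up bonding through their pi systems, so it expected a value in the lower part of its range.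

What lengths did it picture? The forecaster expected C2-C1 to be heavily stretched, because it thought that the hydroxyl group would support C2 and that the amidine fragment would leave as a delocalised unit. The forecaster pictured the amidine carbon swinging toward C9 while C6-C9 was still partly intact. The new C1-C9 contact should then be longer than a finished single bond.

Where did it place the saddle point? The forecaster argued that the exchange of two sigma bonds for one sigma and one pi bond would cost energy, and it expected a late transition state.

The saddle point and the energies are the RGD1 data set's: electronic energies at B3LYP-D3/TZVP in the gas phase, each side as the set optimised it, each molecule on its own. The set assigned the saddle point to this reaction with a trained classifier and reports no path followed from it at a DFT level. Bond orders (Wiberg, IAO basis) and IAO charges are ours, at B3LYP-D3(BJ)/def2-SVP on the set's geometries.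

How long are the changing bonds at the saddle point? The optimised structure has C1-C9 at 1.88 Å at the transition state. On this forming bond: the forecast of 2.00 Å for C1-C9 is 0.12 Å longer than the calculated value and counts as a hit.

And the bond between the amidine carbon and the carbinol carbon? The same geometry shows C2-C1 at 2.29 Å. The forecast of 2.30 Å for C2-C1 is 0.01 Å longer than the calculated value and counts as a hit. The third bond of the ring appears as C6-C9 at 1.58 Å, and C2-C1 at the transition state, 2.29 Å, is longer than C6-C9, 1.58 Å.

How far has each bond come in bond order? For the two breaking bonds, C2-C1 has made 78% of its change in bond order at the transition state, and C6-C9 has made 15% of its change in bond order. For the forming one, C1-C9 has made 57% of its change in bond order. C2-C1 is further along than C6-C9 at the transition state, and at the transition state, C1-C9 is further along than C6-C9. The future double bond of the enol is found as C2-C6 with a bond order of 1.09 at the transition state.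

What does that make of the saddle point as a whole? The three forming and breaking bonds have made 50% of their change in bond order on average, with a synchronicity of 0.65 at the transition state. As to its position: the blind forecast that the transition state would be late does not hold: the saddle point is central.

What do the energies say? Between the reactant and the two products the calculation finds a reaction energy of 25.2 kcal/mol. The back reaction has a reverse barrier of 50.2 kcal/mol above the separate products. In the forward direction the saddle point stands as a 75.4 kcal/mol barrier above the reactant. Concerning that height, the blind forecast of 95.0 kcal/mol for the barrier lies 19.6 kcal/mol over the calculated value.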